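What can be said before any energy is known? Only what the drawing holds. In `COCC[CH2:9][N+:1]#[C-:2]` the reacting atoms are C9, N1 and C2. C9 is a methylene carbon, joined to the next methylene of a chain of three such carbons, and the other end of that chain carries a methoxy group. N1 sits on C9 and bears the formal plus charge. C2 is the end atom, joined to N1 alone, and bears the formal minus charge. In `COCC[CH2:9][C:2]#[N:1]` the same chain ends at C9, C2 sits on it, N1 is the end atom, and neither bears a formal charge. The triple bond between these two atoms is drawn on both sides. Two bonds have to change: C9-C2 forms and C9-N1 breaks. As drawn, from left to right, this step is a rearrangement of an isocyanide to a nitrile.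

That drawing says nothing about height. To speak of a barrier, two things have to be fixed: a saddle point between these two minima, and a level. The saddle point and the minima on both sides were optimised at B3LYP-D3(BJ)/def2-SVP in the gas phase; B3LYP/def2-SVP and PBE0-D3(BJ)/def2-SVP are single points on those geometries. So two questions stay open. What does going from the geometry's own level to each of the others do to the barrier? And what is the barrier at each? Before any number, the terms: unless something else is named, an energy here is an electronic energy at B3LYP-D3(BJ)/def2-SVP in the gas phase, and a barrier is counted from the reactant at its lowest located minimum.

What does the first single point do to the barrier? Set against B3LYP-D3(BJ)/def2-SVP, B3LYP/def2-SVP//B3LYP-D3(BJ)/def2-SVP moves the barrier, counted from the reactant at its lowest located minimum, by 0.2 kcal/mol, which counts as about the same, both in electronic energy in the gas phase. And the second single point? Set against B3LYP-D3(BJ)/def2-SVP, PBE0-D3(BJ)/def2-SVP//B3LYP-D3(BJ)/def2-SVP moves the barrier, counted from the reactant at its lowest located minimum, by 0.6 kcal/mol, which counts as about the same, both in electronic energy in the gas phase.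

A shift is a difference, and a difference leaves the value itself open. How high is the barrier at each of the three levels? Keeping the structures of the saddle point and of the minima on both sides as B3LYP-D3(BJ)/def2-SVP gave them, the barrier in electronic energy above the reactant at its lowest located minimum in the gas phase is 46.5 kcal/mol at B3LYP-D3(BJ)/def2-SVP, 46.6 kcal/mol at B3LYP/def2-SVP and 47.0 kcal/mol at PBE0-D3(BJ)/def2-SVP.

One quantity remains, and the saddle point plays no part in it: the energy between the two ends. What separates the two sides, level by level, in the same order? The calculation puts the step at a reaction energy of -19.9 kcal/mol in electronic energy between the separate, relaxed molecules of the two sides at B3LYP-D3(BJ)/def2-SVP in the gas phase. Next stands a reaction energy of -20.2 kcal/mol in electronic energy between the separate, relaxed molecules of the two sides at B3LYP/def2-SVP//B3LYP-D3(BJ)/def2-SVP in the gas phase. Then comes a reaction energy of -20.9 kcal/mol in electronic energy between the separate, relaxed molecules of the two sides at PBE0-D3(BJ)/def2-SVP//B3LYP-D3(BJ)/def2-SVP in the gas phase.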